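The 4-chlorophenyl member: `CC[C:3](=[O:6])/[CH:9]=[C:8](/C)[O:1][C:4](=O)c1ccc(Cl)cc1>>CC/[C:3]([O:6][C:4](=O)c1ccc(Cl)cc1)=[CH:9]/[C:8](C)=[O:1]`. The 3-furyl member: `CC[C:3](=[O:6])/[CH:9]=[C:8](/C)[O:1][C:4](=O)c1ccoc1>>CC/[C:3]([O:6][C:4](=O)c1ccoc1)=[CH:9]/[C:8](C)=[O:1]`. Each of the two reactions drawn here, read from left to right, is a 1,5-shift of an acyl group between the two oxygens of an enol ester of a 1,3-dicarbonyl compound.

In the 4-chlorophenyl member and the 3-furyl member alike, the reacting atoms form the open chain O6, C3, C9, C8, O1. C3 carries an ethyl group and is the ketone carbon, double-bonded to O6. C9 bears one hydrogen and is double-bonded to C8. C8 carries a methyl group and the ester oxygen O1, and O1 is joined to C4, the carbonyl carbon of the ester. In both reactions the O6-C4 bond forms and the O1-C4 bond breaks. Within the chain, C3-C9 rises to a double bond, C9-C8 drops to a single bond, C8-O1 rises to a double bond and O6-C3 drops to a single bond. The one group that differs is the ring attached directly to C4, the atom at which the new bond forms and the old bond breaks. The 4-chlorophenyl member carries there a benzene ring with chlorine on the ring carbon opposite the point of attachment. The 3-furyl member carries there a furan ring, joined through a ring carbon that is one atom removed from the ring oxygen. The benzene ring has six atoms and the furan ring has five. Each product is an ester at O6, with the ethyl group on its enol carbon C3, and C8 is the carbonyl carbon of a methyl ketone, with O1 as its oxygen.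

For either member a barrier is the height above the reactant at its lowest located minimum; the numbers compared are electronic energies at B3LYP-D3(BJ)/def2-SVP; gaps of 1.0 kcal/mol or less are left uncalled; the geometries come from the gas phase for both media. The 4-chlorophenyl member's barrier stands at 15.4 kcal/mol and the 3-furyl member's at 16.4 kcal/mol in the gas phase, a gap of 1.0 kcal/mol: too close to call. In a conductor-like polarizable continuum model of toluene the barrier is 15.4 kcal/mol for the 4-chlorophenyl member and 16.7 kcal/mol for the 3-furyl member, a gap of 1.3 kcal/mol with the 4-chlorophenyl member as the lower. The change from the gas phase to the conductor-like model of toluene moves the 4-chlorophenyl member's barrier by 0.0 kcal/mol and the 3-furyl member's by +0.3 kcal/mol; taken as the 3-furyl member's barrier less the 4-chlorophenyl member's, the gap is +1.0 kcal/mol in the gas phase and +1.3 kcal/mol in the conductor-like model of toluene, a move of 0.3 kcal/mol. Across 311 counted pairs of 235 reactions in this class, a gap moves by 0.2 kcal/mol in the median where a barrier moves by 0.3 kcal/mol (sizes alone), and by 0.5 kcal/mol or less in eight pairs of ten; the order that is called in the gas phase, in 175 pairs, stands in the conductor-like model of toluene in 158, is turned round in none and is too close to call in 17; the count takes in this pair too. As for a further pair of this class, the gap in the gas phase carries over to the conductor-like model of toluene as it is, within 0.5 kcal/mol in eight cases of ten; a single barrier moves further, though by less than twice as much: 0.3 kcal/mol in the median against 0.2 kcal/mol; these numbers leave aside how near the continuum model comes to the truth. This pair's own move of the gap, 0.3 kcal/mol, lies within the 0.5 kcal/mol that covers eight cases of ten; too close to call in the gas phase, the pair's order is called in the conductor-like model of toluene: the 4-chlorophenyl member has the lower barrier.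

How often such an estimate holds was counted on some computed cases of the class; for further cases it may hold less often.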